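`C=C/[CH:1]=[CH:3]\[CH:7]=[CH:9]/[CH2:8]C1CCC1>>C=C[CH2:1]/[CH:3]=[CH:7]\[CH:9]=[CH:8]\C1CCC1`

`C=C/[CH:1]=[CH:3]\[CH:7]=[CH:9]/[CH2:8]c1ccc(C)cc1>>C=C[CH2:1]/[CH:3]=[CH:7]\[CH:9]=[CH:8]\c1ccc(C)cc1`

The pair shown is made of two reactions of a single class: each time, from left to right as drawn, a [1,5]-sigmatropic hydrogen shift.

Same in both, the cyclobutyl member and the 4-methylphenyl member: one molecule with an open reacting chain on the left-hand side, one isomer with that chain still open on the right-hand side. Left-hand chain, read from the vinyl end: the vinyl group on C1, then C3, C7, C9 and C8 in line, with H8 on C8, which is a methylene carbon. Right-hand chain: the same atoms in the same line, with the former H8 on C1, which is now the methylene carbon, next to the vinyl group.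

Bond changes, identical for both members: H8-C1 forms and H8-C8 breaks. Drawn on the right-hand side, C8-C9 and C7-C3 each rise to a double bond, while C9-C7 and C3-C1 each drop to a single bond.

The one changed group stands on C8. The cyclobutyl member has a saturated four-membered carbon ring there, attached through one ring carbon. The 4-methylphenyl member has a benzene ring there, attached through one ring carbon, with a methyl group on the ring carbon opposite. Either way the group sits directly on an atom whose bonds change, on both sides. On the left-hand side C8 holds the group, H8, a second hydrogen and C9; on the right-hand side it holds the group, that second hydrogen and C9.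

A difference of 1.0 kcal/mol or less is too close to call; above that, the lower reaction energy is the more negative or less positive one; neither the kind of energy nor the medium changes: each number is an electronic reaction energy in the gas phase; a reaction energy is, for both members, the difference between the reactant and the product, each at its lowest located minimum, left-hand side subtracted from right-hand side; reactants and products keep the structures optimised at B3LYP-D3(BJ)/def2-SVP, at whichever level their energy is computed.

The cyclobutyl member's reaction energy at B3LYP-D3(BJ)/def2-SVP amounts to 4.9 kcal/mol, the 4-methylphenyl member's to 0.6 kcal/mol: a difference of 4.3 kcal/mol, and the 4-methylphenyl member lies lower.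

Taken at B3LYP-D3(BJ)/def2-TZVP, the reaction energy is 4.1 kcal/mol in the cyclobutyl member's case and 0.5 kcal/mol in the 4-methylphenyl member's; the difference comes to 3.6 kcal/mol, and the lower value belongs to the 4-methylphenyl member.

The difference, the 4-methylphenyl member's reaction energy less the cyclobutyl member's, is itself a reaction energy: that of a formal exchange, the 4-methylphenyl member's reaction run forwards and the cyclobutyl member's run backwards.

The shifts from B3LYP-D3(BJ)/def2-SVP to B3LYP-D3(BJ)/def2-TZVP are -0.8 kcal/mol (the cyclobutyl member) and -0.1 kcal/mol (the 4-methylphenyl member); the difference reads -4.3 kcal/mol at B3LYP-D3(BJ)/def2-SVP and -3.6 kcal/mol at B3LYP-D3(BJ)/def2-TZVP and so changes by 0.7 kcal/mol.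

From 139 reactions of this class 243 pairs were formed and counted: a reaction energy shifts by 0.4 kcal/mol in the median, a difference by 0.3 kcal/mol (sizes only); eight in ten differences change by 0.6 kcal/mol at most; ranking is possible at B3LYP-D3(BJ)/def2-SVP for 143 pairs: at B3LYP-D3(BJ)/def2-TZVP the ranking comes out the same in 124, opposite in none, too close to call in 19; this pair was itself counted for the class.

For a pair of the class that was not counted, no correction is applied: the difference at B3LYP-D3(BJ)/def2-SVP is taken over at B3LYP-D3(BJ)/def2-TZVP, and eight times out of ten that misses by 0.6 kcal/mol or less; the ranking is kept in 124 of 143 ranked pairs; for a single reaction energy the median shift is 0.4 kcal/mol: above a difference's 0.3 kcal/mol, yet under twice that; the accuracy of either level is not what these counts test.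

Carried over unchanged, this pair's difference would be off by 0.7 kcal/mol, outside the 0.6 kcal/mol allowed; and the 4-methylphenyl member keeps the lower reaction energy from B3LYP-D3(BJ)/def2-SVP to B3LYP-D3(BJ)/def2-TZVP.

How often such an estimate holds was counted on some computed cases of the class; for further cases it may hold less often.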